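The forecaster could see the structures, the bonds that change, the level and the medium; it could see no number of the calculation, neither an energy nor a length. The step in view is, as drawn, `CCO/[C:9](=[CH:6]\COC[CH:8]=[CH2:2])[CH:5]=[CH2:3]>>CCO[C:9]1=[CH:5][CH2:3][CH2:2][C@@H:8]2COC[C@@H:6]21`. As drawn, from left to right, this step is an intramolecular Diels-Alder reaction. Reading the labels, the reactant holds a chain of four carbons, C3, C5, C9 and C6, with double bonds at C5-C3 and C6-C9 and a single bond at C9-C5 between them. The ethoxy group stands on C9, one of the two inner carbons of that chain. C8 and C2 make up a vinyl group at the other end of the molecule, with a double bond at C8-C2. From C6 a tether of three atoms, a methylene, the ether oxygen and a methylene, runs to C8. Two bonds form, C6-C8 and C3-C2. The product, as drawn, holds a six-membered carbon ring fused to a five-membered ring that contains the ether oxygen. In that product C9-C5 rises to a double bond, and C6-C9, C5-C3 and C8-C2 each drops to a single bond. C6 and C8 are the two ring-fusion carbons, each carrying one hydrogen.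

The forecaster reasoned that the ethoxy group on C9 would raise the electron density of the diene. It expected that density to gather on the neighbouring terminus C6, which would make C6 the more nucleophilic end. The tether was expected to hold C6 and C8 close. From these two arguments the forecaster concluded that C6-C8 should be the shorter of the forming bonds at the transition state. The bond to the free terminal methylene, C3-C2, should be the longer one. Both forming bonds should still be long at that point. For the height of the climb, the forecaster judged the electronic driving force to be modest, with no activating group on the dienophile. It expected a barrier like that of an unactivated alkene adding to a donor-substituted diene. The tether should lend some help by holding the reacting ends in place, and folding so short a chain should cost a small penalty. The forecaster pictured the transition state as central, roughly midway between reactant and product.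

Now the calculation. For the energies of this step, the level is ωB97M-V/def2-TZVP//B3LYP-D3(BJ)/def2-SVP in the gas phase, the energies are given in electronic energy and a barrier is counted from the reactant at its lowest located minimum, unless something else is named. The path runs in one stage. In the calculation, with the saddle point and the minima on both sides kept as optimised at B3LYP-D3(BJ)/def2-SVP, the barrier in electronic energy above the reactant at its lowest located minimum in the gas phase comes to 21.9 kcal/mol at B3LYP-D3(BJ)/def2-SVP, 27.2 kcal/mol at M06-2X/def2-TZVP, 21.0 kcal/mol at PBE0-D3(BJ)/def2-TZVP, 27.7 kcal/mol at ωB97X-D/6-311+G(d,p) and 27.2 kcal/mol at ωB97M-V/def2-TZVP. The blind forecast of 27.0 kcal/mol for the barrier in electronic energy above the reactant at its lowest located minimum at ωB97M-V/def2-TZVP//B3LYP-D3(BJ)/def2-SVP in the gas phase came out 0.2 kcal/mol too low, which counts as a hit. Next, the medium: at B3LYP-D3(BJ)/def2-SVP, in electronic energy, the SMD (solvation model based on density) continuum model of acetonitrile in place of the gas phase moves the barrier, counted from the reactant at its lowest located minimum, by 0.5 kcal/mol: the two values count as about the same. For the other solvent, at B3LYP-D3(BJ)/def2-SVP, in electronic energy, the SMD (solvation model based on density) continuum model of toluene in place of the gas phase moves the barrier, counted from the reactant at its lowest located minimum, by 0.3 kcal/mol: the two values count as about the same. Beyond the barrier stands a reaction energy that comes to -44.7 kcal/mol between the reactant and the product, each at its lowest located minimum, in electronic energy at ωB97M-V/def2-TZVP//B3LYP-D3(BJ)/def2-SVP in the gas phase.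

The ring fusion at the saddle point is cis. The optimised structure has a C6-C8 distance of 2.30 Å at the transition state. The forecast of 2.20 Å for C6-C8 came out 0.10 Å too short, which counts as a hit. This bond ends at a C6-C8 distance of 1.54 Å at the product end of the path. The other forming bond comes with a C3-C2 distance of 2.26 Å at the transition state. The forecast of 2.40 Å for C3-C2 came out 0.14 Å too long, which counts as a hit. It ends at a C3-C2 distance of 1.53 Å at the product end of the path. C6-C8 at the transition state, 2.30 Å, is longer than C3-C2, 2.26 Å.

For the electronic side of the change, bond orders are Wiberg bond orders in the IAO basis and charges are IAO charges, at B3LYP-D3(BJ)/def2-SVP. The forming bonds show a bond order of 0.30 for C6-C8 at the transition state and a bond order of 0.36 for C3-C2. Along the chain of four carbons the saddle point has a bond order of 1.30 for C9-C5, a bond order of 1.43 for C6-C9 and a bond order of 1.53 for C5-C3. The vinyl group has a bond order of 1.55 for C8-C2. C6-C8 has made 30% of its change in bond order, and C3-C2 has made 35% of its change in bond order. On average the two forming bonds stand at 33% of their change in bond order, with a synchronicity of 0.93 at the transition state. At the transition state, C3-C2 and C6-C8 are about equally far along. On the place of the saddle point along the path, the blind forecast that the transition state would be central does not hold: the saddle point is early.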